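Which bonds change when this five-membered ring comes apart?

Let us take the step as drawn: `O=[c:4]1[o:6][n:8][c:1]([CH2:2]c2ccc(Cl)cc2)[o:9]1>>O=[C:4]=[O:6].Clc1ccc([CH2:2][N:8]=[C:1]=[O:9])cc1`.

The step drawn here, read from left to right, is a loss of carbon dioxide from a dioxazolone to an isocyanate (the Lossen type).

The left side is a single molecule, the dioxazolone `O=[c:4]1[o:6][n:8][c:1]([CH2:2]c2ccc(Cl)cc2)[o:9]1`, and its ring runs through C4, O6, N8, C1 and O9. C1 carries the one substituent on the ring: a methylene carbon, C2, bearing a para-chlorophenyl group. Next to C1 in the ring stands N8, which has no group of its own and is joined to O6. C4 carries a carbonyl oxygen outside the ring and is joined to O6 and O9, the two ring oxygens.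

The right side holds two molecules: carbon dioxide, `O=[C:4]=[O:6]`, and the isocyanate `[O:9]=[C:1]=[N:8][CH2:2]c1ccc(Cl)cc1`. Carbon dioxide takes C4, O6 and the carbonyl oxygen; the isocyanate takes N8, C1, O9 and the methylene carbon with its aryl group.

One bond is new on the product side: C2-N8, between the methylene carbon and the ring nitrogen. Three bonds are gone: C2-C1, which held the methylene carbon on the ring carbon; N8-O6, the nitrogen-oxygen bond of the ring; and C4-O9, which tied the carbonyl carbon to the other ring oxygen. C1-O9 rises to a double bond in the isocyanate, and O6-C4 rises to a double bond in carbon dioxide.

The class is one in which one molecule becomes two; energies, geometries and harmonic frequencies alike come from B3LYP-D3(BJ)/def2-SVP, gas phase; both reaction energies are differences between the separate, relaxed molecules of the two sides, product side less reactant side. For this step the calculation gives a reaction energy of -38.6 kcal/mol in electronic energy and of -41.1 kcal/mol with zero-point energy: its correction is -2.5 kcal/mol. Zero-point energy is what vibrations hold even at absolute zero; one molecule ends as two, so some vibrations have turned into free motion, and the product side holds less zero-point energy. Across all classes, over 8,144 computed steps in which one molecule becomes two (none larger than 24 non-hydrogen atoms), the median correction is -3.8 kcal/mol, four in five from -5.0 kcal/mol to -2.4 kcal/mol; a step of an unknown class can go by this: take 3.8 kcal/mol off its electronic reaction energy, give or take 1.4 kcal/mol. Set apart as this class, 256 counted steps show a median correction of -2.6 kcal/mol, with -2.8 kcal/mol to -2.5 kcal/mol for four in five; this step lies at the upper end of that range. The class's rule gives a further step's reaction energy with zero-point energy as its electronic reaction energy less 2.6 kcal/mol, give or take 0.2 kcal/mol, that range's farthest reach from its median; the margins told here describe the correction's spread, not the reaction energy's accuracy. The coarser rule, worked on this step, gives -42.4 kcal/mol where the calculation has -41.1 kcal/mol: 1.3 kcal/mol apart, inside the coarser rule's margin of 1.4 kcal/mol. With the class's median instead, -38.6 kcal/mol less 2.6 kcal/mol makes -41.2 kcal/mol, 0.1 kcal/mol away from the computed -41.1 kcal/mol, inside the class's margin of 0.2 kcal/mol; on this step the class's rule is the closer of the two.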